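`COC(=O)[C:6](C#N)=[N+:7]=[N-:4].CS[CH:9]=[CH2:3]`

The ring in which the bonds change is made of C6, N7, N4, C3 and C9, and the step as drawn is `COC(=O)[C:6](C#N)=[N+:7]=[N-:4].CS[CH:9]=[CH2:3]>>COC(=O)[C@@:6]1(C#N)[N:7]=[N:4][CH2:3][C@@H:9]1SC`. As drawn, from left to right, this step is a 1,3-dipolar cycloaddition of a diazo compound to an alkene. On the left stand two molecules. The diazo compound is methyl cyanodiazoacetate: C6 is its diazo carbon and bears the methyl ester group and the cyano group, N7 is the central nitrogen with the formal positive charge, and N4 is the terminal nitrogen with the formal negative charge. The alkene is methyl vinyl sulfide: C9 is the alkene carbon that bears the methylthio group, and C3 is its methylene end. On the right stands one molecule, a pyrazoline, a five-membered ring that carries no formal charges. Two bonds form: C6-C9, between the diazo carbon and the sulfur-bearing carbon, and N4-C3, between the terminal nitrogen and the methylene end. C6-N7 drops to a single bond, and C9-C3 drops to a single bond. No link between two atoms is gone on the product side. The product is drawn with C6 and C9 as stereocentres, each with its configuration specified.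

Each reaction energy is the difference between the separate, relaxed molecules of the two sides: what the product side has, less what the reactant side has; the geometries, the harmonic frequencies and the energies all come from one level, B3LYP-D3(BJ)/def2-SVP in the gas phase; in this class two molecules become one. This step has an electronic reaction energy of -23.7 kcal/mol; with zero-point energy it stands at -19.7 kcal/mol: a correction of +4.0 kcal/mol. Every vibration keeps some energy even at absolute zero, its zero-point energy; one molecule made from two has more vibrations than the two had together. Class aside, over 22,029 computed steps in which two molecules become one, none larger than 28 non-hydrogen atoms, around a median of +4.5 kcal/mol, four in five of the corrections lie from +3.4 kcal/mol to +5.6 kcal/mol; for a similar step of a class not counted here: add 4.5 kcal/mol to its electronic reaction energy; margin 1.1 kcal/mol. That count is mostly of cycloadditions, though, and a whole class of any kind can lie outside its margin. In this one class 719 steps are counted: median correction +4.9 kcal/mol, four fifths of them between +4.1 kcal/mol and +5.6 kcal/mol; this step lies under that range. With the class known, add 4.9 kcal/mol to a further step's electronic reaction energy to get the one with zero-point energy, with a margin of 0.8 kcal/mol (how far that range reaches from its median); both margins are on the correction between the two kinds of energy, neither on the level's own error. On this step the coarser rule gives -19.2 kcal/mol against -19.7 kcal/mol computed: 0.5 kcal/mol apart, inside the coarser rule's margin of 1.1 kcal/mol. With the class known, -23.7 kcal/mol plus 4.9 kcal/mol comes to -18.8 kcal/mol, which leaves 0.9 kcal/mol to the computed -19.7 kcal/mol, outside the class's margin of 0.8 kcal/mol; the nearer estimate is the coarser one.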